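Which bonds change in `[CH:9]#[N+:3][NH-:4].C[Si](C)(C)C[C:7]#[CH:8]>>C[Si](C)(C)C[c:7]1[nH:4][n:3][cH:9][cH:8]1`, what barrier does the calculation give for this step, and what carries over to a next step of its class?

As drawn, from left to right, this step is a 1,3-dipolar cycloaddition of a nitrile imine to an alkyne.

The bonds to be made are C9-C8 and N4-C7; as drawn, none breaks outright, and the triple bonds C9-N3 and C8-C7 each become double bonds. The nitrile imine is a chain of three atoms: C9 carries one hydrogen and the triple bond to N3, N3 carries the formal positive charge and a single bond to N4, and N4 carries one hydrogen and the formal negative charge. In the alkyne, C8 is the terminal carbon and carries one hydrogen, while C7 carries a methylene group that bears the trimethylsilyl group. New in the product is a neutral five-membered ring of three carbons and two nitrogens: N3 and N4 carry no formal charge, and C7 now bears N4, C8 and the methylene group.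

Both barriers are electronic energies in the gas phase, counted from the separated molecules, on geometries from B3LYP-D3(BJ)/def2-SVP. The barrier of this step: 6.2 kcal/mol at B3LYP-D3(BJ)/def2-SVP; 8.9 kcal/mol at B3LYP-D3(BJ)/def2-TZVP; the move, +2.7 kcal/mol. For that change the class's median is +2.5 kcal/mol over 112 steps computed alike; eight of ten lie between +2.0 kcal/mol and +3.6 kcal/mol; this step lies inside that span. What carries over to a next step computed alike is the barrier at B3LYP-D3(BJ)/def2-SVP plus the class's median, with an allowance of 1.1 kcal/mol, as an estimate of the barrier at B3LYP-D3(BJ)/def2-TZVP: eight of ten or more of the counted steps lay inside. Taken as it is, this step's barrier at B3LYP-D3(BJ)/def2-SVP misses the one at B3LYP-D3(BJ)/def2-TZVP by 2.7 kcal/mol; once the median is added the distance is 0.2 kcal/mol (the sum: 8.7 kcal/mol): within the allowance. This step belongs to the 112 steps counted.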